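The forecaster thought at once of a shift of the formyl group from nitrogen to the neighbouring carbon. The drawn reactant is `[H]/[N:3]=[N+:7](/[CH:5]=O)[CH-:8]C`. In it N7 bears the formal positive charge and the formyl carbon C5, and C8 next to it bears the formal negative charge and a methyl group. The drawn product is `[H]/[N:3]=[N:7]\[CH:8](C)[CH:5]=O`, a neutral molecule in which C5 sits on C8. So C8-C5 forms and C5-N7 breaks, and the three atoms C5, N7 and C8 make up the ring of three atoms at the transition state.

How would the motion go? The forecaster pictured C8 bending toward C5 while the link from C5 to N7 loosened. It reasoned that the electron pair of that link would return to N7 and cancel the positive charge there. The forecaster argued that the carbonyl oxygen could take up electron density as C8 approached, so that the migrating carbon would never have to act as a free ion.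

How high a climb did that suggest, and where on the path? The forecaster judged the charge-separated reactant to be poorly stabilised and the neutral product to be the better off, so it expected a strongly downhill step. From that it inferred a barrier that should be easy to cross. It also expected an early transition state, with the breaking bond stretched only slightly and the forming bond still long.

Now the calculation, beginning with the geometry. The optimised saddle point has a single imaginary frequency of 487i cm-1, and the path has a single stage.

What is the length of the forming bond there? The optimised structure shows a C8-C5 distance of 1.89 Å at the transition state, on its way to a C8-C5 distance of 1.50 Å at the product end of the path. On this distance, the blind forecast of 2.05 Å for C8-C5 at the transition state is 0.16 Å longer than the calculated value.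

What of the breaking bond? It starts from a C5-N7 distance of 1.48 Å at the reactant end of the path, and the saddle point shows a C5-N7 distance of 1.63 Å at the transition state. The forecast of 1.65 Å for C5-N7 is 0.02 Å longer than the calculated value and counts as a hit.

How high is the climb? For what follows, energies are given in electronic energy at ωB97M-V/def2-TZVP//B3LYP-D3(BJ)/def2-SVP in the gas phase, unless something else is named, and a barrier is counted from the minimum at the reactant end of the path. The step has a 22.9 kcal/mol barrier in electronic energy above the minimum at the reactant end of the path at ωB97M-V/def2-TZVP//B3LYP-D3(BJ)/def2-SVP in the gas phase. Set against this number, the blind forecast of 12.0 kcal/mol for the barrier in electronic energy above the minimum at the reactant end of the path at ωB97M-V/def2-TZVP//B3LYP-D3(BJ)/def2-SVP in the gas phase lies 10.9 kcal/mol under the calculated value. The ends of the path are separated by a -22.8 kcal/mol reaction energy in electronic energy between the minima at the two ends of the path at ωB97M-V/def2-TZVP//B3LYP-D3(BJ)/def2-SVP in the gas phase.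

How far have the bonds come at the top? Here bond orders are Wiberg bond orders in the IAO basis and charges are IAO charges, at B3LYP-D3(BJ)/def2-SVP. By this count, C8-C5 stands at 43% of its change in bond order at the transition state, and C5-N7 stands at 33% of its change in bond order. Over both, the two forming and breaking bonds have made 38% of their change in bond order on average. As to where the saddle point lies on the path, the blind forecast that the transition state would be early holds: this is an early transition state.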